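What the forecaster had in hand was the reaction as drawn, the list of bonds that change, the level of theory, the medium and the question asked. It had no number from the calculation. The reaction is `C[CH2:2][CH:8]=O.N[NH:9]N>>C[CH3:2].N[N:9](N)[CH:8]=O`. Partner A is `N[NH:9]N`, which bears H9 and N9, and partner B is `C[CH2:2][CH:8]=O`, which bears C2 and C8. Partner B is an aldehyde whose carbonyl carbon C8 is bonded to C2, and C2 carries a methyl group. Partner A is a chain of three nitrogens, and the central one, N9, bears H9. As drawn, C2-C8 and N9-H9 break, while C2-H9 and C8-N9 form. Two bonds are lost and two are made, and the reacting atoms C2, C8, N9 and H9 form a ring of four atoms at the transition state. One product is ethane, in which C2 holds the former H9. In the other, C8 with its oxygen is bonded to N9.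

The forecaster pictured a four-center exchange in which all four changes would happen at once. It judged that a cyclic arrangement of four atoms would be poorly aligned. It reasoned that the unpolarized single bond C2-C8 would be hard to stretch. The forecaster thought the carbonyl group on C8 and the amino groups on N9 should help C8-N9 form. It expected no strong assistance elsewhere, since H9 would have to travel from nitrogen to an unactivated alkyl carbon. It also reasoned that C2-C8 would have to be well broken before C2 could take H9. The forecaster inferred from these obstacles how high the barrier above the complex would be. It reasoned that cleavage would be the hard part of the step and that C2-C8 should be stretched at the transition state. It expected H9 to sit between N9 and C2, with C2-H9 still somewhat long. The forecaster assumed an overall release of energy and judged that this would not push the saddle point very late. The forecaster concluded that all four changes would be substantial but incomplete at a central transition state.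

Turning to energies, barriers are counted from the complex of the two partners; unless something else is named they are given in electronic energy, in the gas phase, at ωB97M-V/def2-TZVP//B3LYP-D3(BJ)/def2-SVP. The step as a whole comes with a -13.8 kcal/mol reaction energy in electronic energy between the minima at the two ends of the path at ωB97M-V/def2-TZVP//B3LYP-D3(BJ)/def2-SVP in the gas phase. The calculation arrives at a barrier in electronic energy above the complex of the two partners at ωB97M-V/def2-TZVP//B3LYP-D3(BJ)/def2-SVP in the gas phase that comes to 64.7 kcal/mol. The blind forecast of 62.0 kcal/mol for the barrier in electronic energy above the complex of the two partners at ωB97M-V/def2-TZVP//B3LYP-D3(BJ)/def2-SVP in the gas phase came out 2.7 kcal/mol too low.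

For the carbon-carbon bond, the path opens with C2-C8 at 1.51 Å at the reactant end of the path, and the saddle point has C2-C8 at 2.13 Å at the transition state. The forecast of 2.15 Å for C2-C8 came out 0.02 Å too long, which counts as a hit. The hydrogen's new bond ends the path as C2-H9 at 1.10 Å at the product end of the path, and the optimised saddle point has C2-H9 at 1.52 Å at the transition state. The forecast of 1.45 Å for C2-H9 came out 0.07 Å too short, which counts as a hit. The bond that H9 leaves begins as N9-H9 at 1.02 Å at the reactant end of the path and stands at the saddle point as N9-H9 at 1.21 Å at the transition state. For the new nitrogen-carbon bond, the computed structures give C8-N9 at 1.61 Å and C8-N9 at 1.37 Å at the product end of the path.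

For the electronic picture, by bond order is meant the Wiberg bond order in the IAO basis, by charge the IAO charge, at B3LYP-D3(BJ)/def2-SVP. In the frontier orbitals, the gap from the HOMO of partner B to the LUMO of partner A at B3LYP-D3(BJ)/def2-SVP, 8.3 eV, is larger than the gap from the HOMO of partner A to the LUMO of partner B at B3LYP-D3(BJ)/def2-SVP, 5.7 eV. Partner A has given up 0.33 e of charge at the transition state, and partner B has taken up 0.33 e of charge at the transition state. At the central nitrogen, the path opens with a charge of -0.20 e on N9 at the reactant end of the path, and the saddle point has a charge of -0.03 e on N9 at the transition state. At the carbon that takes up H9, the corresponding pair is a charge of -0.27 e on C2 at the reactant end of the path and a charge of -0.48 e on C2 at the transition state.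

How far have the bonds come? The bond order of C2-H9 at the transition state, 0.28, is smaller than that of C8-N9, 0.73, and the bond order of N9-H9 at the transition state, 0.50, is larger than that of C2-C8, 0.39. In terms of progress, C2-H9 stands at 29% of its change in bond order at the transition state, and C8-N9 stands at 58% of its change in bond order. Of the two bonds that break, N9-H9 stands at 45% of its change in bond order, and C2-C8 stands at 61% of its change in bond order. Along the path the bonds change in one stage. On average the four forming and breaking bonds stand at 48% of their change in bond order at the transition state. The blind forecast that the transition state would be central holds: the transition state is central.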